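`[CH:5]#[N+:3][S-:7].C[C:2](C)=[CH:6]c1ccco1>>C[C:2]1(C)[S:7][N:3]=[CH:5][C@H:6]1c1ccco1`

`C[C:5]#[N+:3][S-:7].C[C:2](C)=[CH:6]c1ccco1>>C[C:5]1=[N:3][S:7][C:2](C)(C)[C@H:6]1c1ccco1`

The pair shown is made of two reactions of a single class: from left to right as drawn, a 1,3-dipolar cycloaddition of a nitrile sulfide to an alkene each time.

One thing separates the two drawings: C5 of the nitrile sulfide carries a hydrogen atom in the hydrogen member and a methyl group in the methyl member. The left-hand side of each reaction holds two separate molecules. One is that nitrile sulfide, a chain of C5, N3 and S7 with a triple bond C5-N3, a positive charge on N3 and a negative charge on S7. The other is the alkene shared by both members: a double bond C6-C2, with two methyl groups on C2 and a furan ring on C6. The right-hand side of each reaction holds one neutral molecule. It contains a five-membered ring with one sulfur, one nitrogen and three carbon atoms. In both members the new bonds are C5-C6 and S7-C2, and these two bonds close that ring. C6-C2 drops to a single bond, and C5-N3 stands as a double bond on the right-hand side; no bond is lost outright. The changed group sits directly on C5, one of the atoms whose bonds change, on both sides of the reaction: on the left at the end of the chain, on the right on the ring carbon that is double-bonded to N3 and singly bonded to C6.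

Neither the kind of energy nor the medium changes: each number is an electronic reaction energy in the gas phase; two reaction energies within 1.0 kcal/mol of each other are too close to call; otherwise the more negative one is named as the lower; the same structures, those optimised at B3LYP-D3(BJ)/def2-SVP, are used at both levels; right-hand side less left-hand side, taken between the separate, relaxed molecules of the two sides: that is either member's reaction energy.

The hydrogen member's reaction energy at B3LYP/def2-SVP amounts to -31.5 kcal/mol, the methyl member's to -27.3 kcal/mol: a difference of 4.2 kcal/mol, and the hydrogen member lies lower.

Taken at B3LYP-D3(BJ)/def2-SVP, the reaction energy is -41.1 kcal/mol in the hydrogen member's case and -38.7 kcal/mol in the methyl member's: a difference of 2.4 kcal/mol, and the hydrogen member lies lower.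

Run the methyl member's reaction forwards and the hydrogen member's backwards, on paper: the energy of that exchange is the methyl member's reaction energy less the hydrogen member's.

As the level changes, the hydrogen member's reaction energy shifts by -9.6 kcal/mol, the methyl member's by -11.4 kcal/mol; the difference reads +4.2 kcal/mol at B3LYP/def2-SVP and +2.4 kcal/mol at B3LYP-D3(BJ)/def2-SVP and so changes by 1.8 kcal/mol.

Within the class (1,131 counted pairs from 621 reactions), by size, reaction energies shift by 10.1 kcal/mol in the median and differences change by 0.9 kcal/mol; eight in ten differences change by no more than 1.9 kcal/mol; ranking is possible at B3LYP/def2-SVP for 879 pairs: at B3LYP-D3(BJ)/def2-SVP the ranking comes out the same in 792, opposite in 6, too close to call in 81; this pair was itself counted.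

If a further pair from the class is to be judged, the difference at B3LYP-D3(BJ)/def2-SVP can be put equal to the one at B3LYP/def2-SVP, a rule that is off by 1.9 kcal/mol or less eight times out of ten; the lower member stays the lower in 792 of 879 pairs that can be ranked; the 0.9 kcal/mol of a difference compares with 10.1 kcal/mol for a reaction energy on its own: at least double; agreement between the two settings is counted; the accuracy of either level is a separate matter.

Carried over unchanged, this pair's difference would be off by 1.8 kcal/mol, within the 1.9 kcal/mol allowed; the hydrogen member stays the lower member, at B3LYP/def2-SVP and at B3LYP-D3(BJ)/def2-SVP.

How often such an estimate holds was counted on some computed cases of the class; for further cases it may hold less often.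

On the same geometries the more reliable ωB97M-V/def2-TZVP gives reaction energies of -50.5 kcal/mol for the hydrogen member and -48.0 kcal/mol for the methyl member.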